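Let us begin with what the forecaster had in front of it: the structures, the bonds that change, the level and the medium, and none of the numbers of the calculation. We put the step on the board as `O=C[C:4]1=[CH:8][CH2:3][S:6][CH:9]=[CH:2]1>>O=C/[C:4]([CH:8]=[CH2:3])=[CH:2]/[CH:9]=[S:6]`. On the left we have a six-membered ring made of S6, C3, C8, C4, C2 and C9. C3 is the one saturated ring carbon, bonded to S6 on one side and to C8 on the other, and a formyl group stands on C4. The step drawn here, read from left to right, is a six-electron ring opening of a 2H-thiopyran, in which the bond from sulfur to the saturated ring carbon breaks, to an open-chain thiocarbonyl compound with a cis middle double bond. Let us walk around the ring with a pen. S6-C3 breaks. C3-C8 rises to a double bond, C4-C2 rises to a double bond, and S6-C9 rises to a double bond. C8-C4 drops to a single bond, and C2-C9 drops to a single bond. On the right the chain runs from the methylene end C3 through C8, C4, C2 and C9 to the sulfur S6, and C4 keeps its formyl group.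

What can someone holding only these drawings say about height and shape? The forecaster reasoned that a carbon-sulfur single bond and a cyclic delocalization would be given up for a weak carbon-sulfur double bond, though it was mistaken to take the delocalization as cyclic, since the saturated C3 interrupts the conjugation around the ring. It concluded that the opening should run clearly uphill. From that it inferred that the transition state would be late, lying toward the product. Next to the oxygen analogue, the poorer carbon-sulfur pi bond should raise the barrier noticeably. The breaking bond should be stretched beyond a normal single bond at the saddle point. The forecaster guessed one figure for the barrier and one for S6-C3.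

Now we leave the drawings and take up the calculation, in the order in which our questions came. Unless something else is named, an energy here is an electronic energy at ωB97M-V/def2-TZVP on geometries from B3LYP-D3(BJ)/def2-SVP in the gas phase and a barrier is counted from the reactant at its lowest located minimum. The path crosses a saddle point with a single imaginary frequency of 213i cm-1. How high does it lie? One set of structures, the saddle point and the minima on both sides as optimised at B3LYP-D3(BJ)/def2-SVP, gives a barrier in electronic energy above the reactant at its lowest located minimum in the gas phase of 26.5 kcal/mol at B3LYP-D3(BJ)/def2-SVP, 26.2 kcal/mol at B3LYP/6-31G(d), 32.3 kcal/mol at M06-2X/6-311+G(d,p), 31.1 kcal/mol at PBE0-D3(BJ)/def2-SVP and 34.6 kcal/mol at ωB97M-V/def2-TZVP. The blind forecast of 30.0 kcal/mol for the barrier in electronic energy above the reactant at its lowest located minimum at ωB97M-V/def2-TZVP//B3LYP-D3(BJ)/def2-SVP in the gas phase turned out 4.6 kcal/mol too low. For the step as a whole we have a reaction energy of 23.2 kcal/mol in electronic energy between the reactant and the product, each at its lowest located minimum at ωB97M-V/def2-TZVP//B3LYP-D3(BJ)/def2-SVP in the gas phase.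

Let us turn to the geometry and stay with the bond that breaks. The optimised structures have S6-C3 at 1.84 Å at the reactant end of the path and S6-C3 at 2.68 Å at the transition state. The forecast of 2.35 Å for S6-C3 turned out 0.33 Å too short.

Now we go around the ring again, this time with numbers. For the atoms and bonds, the charges are IAO charges and the bond orders are of Wiberg's kind, in the IAO basis, at B3LYP-D3(BJ)/def2-SVP. The saddle point carries an S6-C3 bond order of 0.28 at the transition state, and beside it stand an S6-C9 bond order of 1.62 and a C3-C8 bond order of 1.62. On the other side of the ring we write down a C4-C2 bond order of 1.43, a C8-C4 bond order of 1.25 and a C2-C9 bond order of 1.33.

The two ends of the breaking bond deserve a look of their own. One end has S6 with a charge of 0.19 e at the reactant end of the path and S6 with a charge of 0.00 e at the transition state. The other has C3 with a charge of -0.32 e at the reactant end of the path and C3 with a charge of -0.21 e at the transition state.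

How far along is the breaking bond when the system crosses the saddle point? S6-C3 has made 79% of its change in bond order, and along the path the bonds change in one stage. As to where the saddle point lies on the path, the blind forecast that the transition state would be late holds: this is a late transition state.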